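In the labelled reaction `C[c:11]1[n:4][n:3][cH:8][n:1][n:5]1.C[C:2]#[CH:10]>>C[C@:11]12[N:4]=[N:3][C@H:8]([N:1]=[N:5]1)[C:2](C)=[CH:10]2`, a methyl group sits on ring carbon C11, and C8, the other ring carbon, bears a hydrogen. The six-membered ring holds four nitrogens: C11 lies between N4 and N5, and C8 lies between N3 and N1. On the alkyne, C2 carries a methyl group and C10 a hydrogen. The new bonds C11-C10 and C8-C2 join the two ends of the alkyne across the ring.

As drawn, from left to right, this step is a Diels-Alder reaction of an azine with an alkyne.

From the structures one would expect the four nitrogens to drain electron density from C11 and C8. The forecaster judged that the alkyne would offer only a weak push from its methyl group. The methyl group on C11 should add to the barrier by donating into the ring. The forecaster argued that an alkyne would pay more than an alkene to reach a bent geometry. It reasoned that the reaction should be sluggish on these counts. The forecaster thought that the ring would give up its stabilization and that a triple bond would be lost. Two new carbon-carbon bonds and two azo-type double bonds were expected to more than repay this. The forecaster concluded that the step would run clearly downhill but not dramatically so.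

Unless something else is named, an energy here is an electronic energy at ωB97M-V/def2-TZVP on geometries from B3LYP-D3(BJ)/def2-SVP in the gas phase and a barrier is counted from the separated molecules. The saddle point then carries a barrier of 17.9 kcal/mol above the separated molecules, in electronic energy at ωB97M-V/def2-TZVP//B3LYP-D3(BJ)/def2-SVP in the gas phase. The blind forecast of 26.0 kcal/mol for the barrier in electronic energy above the separated molecules at ωB97M-V/def2-TZVP//B3LYP-D3(BJ)/def2-SVP in the gas phase was 8.1 kcal/mol too high.

The two partners also form a complex, and the path from it has a barrier of 23.0 kcal/mol above the complex of the two partners, in electronic energy at ωB97M-V/def2-TZVP//B3LYP-D3(BJ)/def2-SVP in the gas phase. Counted from the complex of the two partners the barrier in electronic energy at B3LYP-D3(BJ)/def2-SVP in the gas phase is 6.9 kcal/mol higher than counted from the separated molecules. The depth of the complex is no sharp number here: in a double-zeta basis close partners borrow each other's basis functions, and that lowers both the complex and the transition state by a few kcal/mol against the separated molecules.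

The method is the next thing to vary, with the structures left as they stand. Keeping the structures of the saddle point and of the minima on both sides as B3LYP-D3(BJ)/def2-SVP gave them, the barrier in electronic energy above the separated molecules in the gas phase is 14.2 kcal/mol at B3LYP-D3(BJ)/def2-SVP, 15.8 kcal/mol at M06-2X/6-311+G(d,p), 17.8 kcal/mol at M06-2X/def2-TZVP and 17.9 kcal/mol at ωB97M-V/def2-TZVP. Written as a shift, with B3LYP-D3(BJ)/def2-SVP as the reference, M06-2X/6-311+G(d,p)//B3LYP-D3(BJ)/def2-SVP gives a barrier, counted from the separated molecules, that is 1.6 kcal/mol higher, in electronic energy in the gas phase. In the same way, with B3LYP-D3(BJ)/def2-SVP as the reference, M06-2X/def2-TZVP//B3LYP-D3(BJ)/def2-SVP gives a barrier, counted from the separated molecules, that is 3.6 kcal/mol higher, in electronic energy in the gas phase.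

Continuum solvent models come last. At B3LYP-D3(BJ)/def2-SVP, in electronic energy, a conductor-like polarizable continuum model of toluene in place of the gas phase moves the barrier, counted from the separated molecules, by 0.1 kcal/mol: the two values count as about the same, and at B3LYP-D3(BJ)/def2-SVP, in electronic energy, the SMD (solvation model based on density) continuum model of toluene in place of the gas phase raises the barrier, counted from the separated molecules, by 2.9 kcal/mol. With the second solvent, at B3LYP-D3(BJ)/def2-SVP, in electronic energy, a conductor-like polarizable continuum model of acetonitrile in place of the gas phase moves the barrier, counted from the separated molecules, by 0.1 kcal/mol: the two values count as about the same, and at B3LYP-D3(BJ)/def2-SVP, in electronic energy, the SMD (solvation model based on density) continuum model of acetonitrile in place of the gas phase raises the barrier, counted from the separated molecules, by 1.9 kcal/mol.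

The step leads to the bridged bicycle `CC1=C[C@]2(C)N=N[C@H]1N=N2`. The calculation yields a -38.8 kcal/mol reaction energy between the separate, relaxed molecules of the two sides, in electronic energy at ωB97M-V/def2-TZVP//B3LYP-D3(BJ)/def2-SVP in the gas phase. The blind forecast of -25.0 kcal/mol for the reaction energy in electronic energy between the separate, relaxed molecules of the two sides at ωB97M-V/def2-TZVP//B3LYP-D3(BJ)/def2-SVP in the gas phase was 13.8 kcal/mol too high. The path itself spans a -33.7 kcal/mol reaction energy between the minima at the two ends of the path, in electronic energy at ωB97M-V/def2-TZVP//B3LYP-D3(BJ)/def2-SVP in the gas phase. The geometry's own method returns a -32.3 kcal/mol reaction energy between the minima at the two ends of the path, in electronic energy at B3LYP-D3(BJ)/def2-SVP in the gas phase.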